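The two reactants differ in one group: `C[C:8](=O)[O:1][C:5](=O)[OH:7]` has a hydrogen on O7, where `C[C:8](=O)[O:1][C:5](=O)[O:7]O` has a hydroxy group. O7 is itself a reacting atom. In both reactions C8 passes from O1 to O7: C8-O7 forms, C8-O1 breaks and C5-O7 breaks. The group therefore sits on an atom that gains one bond and loses another. C5-O1 rises to a double bond in the carbon dioxide that leaves, and the reacting atoms O1, C5, O7 and C8 form a ring of four atoms at the transition state. What does this one exchange do to the barrier? What does it do to the bonds at O7, to the charge on that atom, and to the bond that C8 gives up?

What follows is electronic energy at ωB97M-V/def2-TZVP on geometries from B3LYP-D3(BJ)/def2-SVP in the gas phase wherever nothing else is named, with each barrier counted from the minimum at the reactant end of the path. In this pair, from the hydrogen member to the hydroxy member the barrier in electronic energy above the minimum at the reactant end of the path at ωB97M-V/def2-TZVP//B3LYP-D3(BJ)/def2-SVP in the gas phase goes down by 3.1 kcal/mol, from 37.7 kcal/mol to 34.6 kcal/mol.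

Now the transition states. The charges are IAO charges and the bond orders are of Wiberg's kind, in the IAO basis, at B3LYP-D3(BJ)/def2-SVP. The exchange was made at O7, and the bonds to ask about are C8-O7 and C5-O7, with the charges on the two carbons at their other ends. The two members are about the same in the share of its change in bond order that C8-O7 has made, the share of its change in bond order that C5-O7 has made, the charge on C8 and the charge on C5, all at the transition state. What charge does O7 itself carry? The charge on O7 at the transition state of the hydroxy member, -0.19 e, is more positive than that at the transition state of the hydrogen member, -0.47 e. The bond that C8 gives up runs to O1. How far has it come? The share of its change in bond order that C8-O1 has made at the transition state of the hydroxy member, 60%, is smaller than that at the transition state of the hydrogen member, 68%. On the oxygen at its end, the charge on O1 at the transition state of the hydrogen member, -0.46 e, is more negative than that at the transition state of the hydroxy member, -0.43 e. Which of the two bonds at C8 has come further within each member? C8-O1 is further along than C8-O7 at the transition state of the hydrogen member, and at the transition state of the hydroxy member, C8-O1 is further along than C8-O7. As for the place of the saddle point on the path, the transition state is central in both members.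

Both paths end with carbon dioxide beside `CC(=O)O` or `CC(=O)OO`. For the ends of the two paths, the reaction energy in electronic energy between the minima at the two ends of the path at ωB97M-V/def2-TZVP//B3LYP-D3(BJ)/def2-SVP in the gas phase for the hydroxy member, -19.3 kcal/mol, is lower than that for the hydrogen member, -15.9 kcal/mol.

The method used for the geometries gives a second pair of barriers. It has a 36.7 kcal/mol barrier in electronic energy above the minimum at the reactant end of the path at B3LYP-D3(BJ)/def2-SVP in the gas phase for the hydrogen member. Beside this stands a 32.3 kcal/mol barrier in electronic energy above the minimum at the reactant end of the path at B3LYP-D3(BJ)/def2-SVP in the gas phase for the hydroxy member.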